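`O=[C:6]=[CH:7]F.CC(C)[CH:4]=[O:9]>>CC(C)[C@H:4]1[C@@H:7](F)[C:6](=O)[O:9]1`

`C[CH:7]=[C:6]=O.CC(C)[CH:4]=[O:9]>>CC(C)[C@H:4]1[C@@H:7](C)[C:6](=O)[O:9]1`

Each of the two reactions drawn here, read from left to right, is a [2+2] cycloaddition of a ketene with a carbonyl compound to a beta-lactone.

One group is changed between the two structures: the fluoro member has a fluorine on C7 of the ketene, and the methyl member has a methyl group on that carbon. C7 is one of the atoms that forms a new bond, which places the changed group directly on a reacting atom. In each ketene, C7 also bears one hydrogen and is doubly bonded to C6, which is doubly bonded to its oxygen. The partner in both members is isobutyraldehyde, with an isopropyl group and a hydrogen on the carbonyl carbon C4, and O9 as the carbonyl oxygen. Two bonds form: C7-C4 and C6-O9. C7-C6 drops to a single bond, and C4-O9 drops to a single bond. Each product is a four-membered lactone ring. The ring runs through C4, C7, C6 and O9, with the carbonyl oxygen on C6 outside it and the isopropyl group on C4.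

A gap is called only where it is larger than 1.0 kcal/mol; the two barriers have the same kind of zero: the separated molecules; every barrier below is an electronic energy in the gas phase; both levels use one set of geometries, optimised at B3LYP-D3(BJ)/def2-SVP. At M06-2X/def2-TZVP, the fluoro member has a barrier of 18.2 kcal/mol and the methyl member one of 24.1 kcal/mol; the fluoro member's is the lower by 5.9 kcal/mol. The fluoro member comes to a barrier of 18.4 kcal/mol at ωB97M-V/def2-TZVP, the methyl member to one of 23.1 kcal/mol, a gap of 4.7 kcal/mol with the fluoro member as the lower. Going from M06-2X/def2-TZVP to ωB97M-V/def2-TZVP, the barrier of the fluoro member moves by +0.2 kcal/mol, that of the methyl member by -1.0 kcal/mol: the gap (the methyl member's barrier less the fluoro member's) goes from +5.9 kcal/mol to +4.7 kcal/mol and so moves by 1.2 kcal/mol. With 461 pairs of 357 reactions of this class counted, a single barrier moves by a median of 1.0 kcal/mol, the gap of a pair by a median of 0.2 kcal/mol, signs left aside; eight of ten gaps stay within 0.6 kcal/mol; among the 335 pairs with a called gap at M06-2X/def2-TZVP the order is the same at ωB97M-V/def2-TZVP for 322, the other way round for none and too close to call for 13; this pair is among those counted. For a further pair of this class, take the gap at M06-2X/def2-TZVP as the estimate of the gap at ωB97M-V/def2-TZVP, usually to within 0.6 kcal/mol; against a gap's 0.2 kcal/mol, a barrier's own median move is 1.0 kcal/mol: twice as much or more; how true either level is lies outside these numbers. For this pair the gap's move is 1.2 kcal/mol: beyond the 0.6 kcal/mol that covers eight cases of ten; and the order stands: the lower barrier is the fluoro member's at M06-2X/def2-TZVP and at ωB97M-V/def2-TZVP.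

How often such an estimate holds was counted on some computed cases of the class; for further cases it may hold less often.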